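`COC(=O)[C@:1]12[C@@H](C)[C@H](C=O)[C@H:9]([CH:4]=[N:2]1)[N:8]=[N:5]2`

The bonds to settle are C1-N5 and N8-C9, in the step as drawn: `COC(=O)[C@:1]12[C@@H](C)[C@H](C=O)[C@H:9]([CH:4]=[N:2]1)[N:8]=[N:5]2>>COC(=O)[C:1]1=[N:2][CH:4]=[CH:9][C@@H](C=O)[C@@H]1C.[N:8]#[N:5]`. As drawn, from left to right, this step is a retro-Diels-Alder loss of dinitrogen from the bridged adduct of an azine and an alkene or allene. The reactant is one molecule, a cage of two bridgehead carbons joined by three bridges of two atoms each. C1 and C9 are those bridgeheads. One bridge is the azo unit, with N5 bonded to C1, N8 bonded to C9 and a double bond between the two nitrogens. A second bridge runs from C1 through N2 and C4 to C9, with a double bond between C4 and N2. The third bridge is two saturated carbons: the one on C1 bears a methyl group, the one on C9 an aldehyde group. C1 also carries the methyl ester group, and C9 carries a hydrogen. Two bonds break, C1-N5 and N8-C9, and no pair of atoms that stood apart in the reactant gets a new bond. N5 and N8 end as a free molecule, with N5-N8 rising to a triple bond. C1-N2 rises to a double bond, and the ester group sits on its carbon. C9-C4 rises to a double bond, and C4-N2 drops to a single bond. The product side holds two molecules: dinitrogen and a single six-membered ring with one nitrogen in it. In this class one molecule becomes two; everything here is at B3LYP-D3(BJ)/def2-SVP in the gas phase, the geometries and harmonic frequencies too; the two reaction energies told here are taken between the separate, relaxed molecules of the two sides, as the product side's energy less the reactant side's; 298.15 K, every species an ideal gas at 1 atm. This step has an electronic reaction energy of -34.3 kcal/mol; in free energy it stands at -49.2 kcal/mol: a correction of -14.9 kcal/mol. -12.9 kcal/mol is the entropy term by itself: splitting one molecule into two trades vibration for translation and rotation; the rest of the correction, -2.0 kcal/mol, is zero-point energy and thermal enthalpy. Over all 8,144 computed steps in which one molecule becomes two, whatever their class, none larger than 24 non-hydrogen atoms, the correction has a median of -15.1 kcal/mol, and four in five lie between -17.1 kcal/mol and -13.3 kcal/mol; a step of an unknown class can go by this: take 15.1 kcal/mol off its electronic reaction energy, give or take 2.0 kcal/mol. The margin is too narrow for some kinds of splitting, though, which take off about 18 kcal/mol. Counting this class alone, 538 steps give a median correction of -15.3 kcal/mol, four in five between -15.8 kcal/mol and -14.9 kcal/mol; the step told here stands at the upper end of that range. The finer rule puts the reaction energy in free energy of a further step of the class at its electronic reaction energy less 15.3 kcal/mol, margin 0.5 kcal/mol, as far as that range reaches from the median; the two margins come from how far the corrections scatter; the error of the level itself is in neither. On this step, by the count of molecules alone, -34.3 kcal/mol less 15.1 kcal/mol gives -49.4 kcal/mol, 0.2 kcal/mol from the computed -49.2 kcal/mol: inside the count's margin of 2.0 kcal/mol. Worked with the class's median, -34.3 kcal/mol less 15.3 kcal/mol comes to -49.6 kcal/mol, 0.4 kcal/mol from the computed -49.2 kcal/mol, inside the class's margin of 0.5 kcal/mol; the nearer estimate is the coarser one.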